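`C[C:3]([CH3:1])=[C:2](C)[N-:7][N+:4]#[C:9]c1ccco1`

Three methyl groups sit on the vinyl unit of this molecule: C2 bears one and C3 bears two, and one of those two is C1, the carbon that holds H1. At the other end of the chain, a furan ring sits on C9, joined through the ring carbon next to oxygen. The reaction as drawn is `C[C:3]([CH3:1])=[C:2](C)[N-:7][N+:4]#[C:9]c1ccco1>>C[C:3](=[CH2:1])/[C:2](C)=[N:7]\[N:4]=[CH:9]\c1ccco1`.

The step drawn here, read from left to right, is a [1,6] shift of hydrogen from a methyl group, cis to the dipole on the far carbon of the vinyl group, to the nitrile carbon of an N-vinyl nitrile imine, giving an azine. This shift is one of two rival steps of this nitrile imine, and this calculation does not show it to beat the other, ring closure to a 4H-pyrazole.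

What does the left side hold? It is the nitrile imine, with the negative formal charge on N7, the positive formal charge on N4, and no hydrogen on C9.

What does the right side hold? It is the azine, which carries no formal charge. Its two nitrogens, N7 and N4, stand in one chain between C2 and C9, and C1 is a methylene end on C3.

Which bonds differ between the two sides? H1-C9 is new on the product side and H1-C1 is gone: H1 passes from C1 to C9. C1-C3 rises to a double bond, C3-C2 drops to a single bond, and C2-N7 rises to a double bond. N4-C9 is triple in the reactant and double in the product.

The geometries come from B3LYP-D3(BJ)/def2-SVP and stay the same at both levels; by reaction energy is meant the difference between the reactant and the product, each at its lowest located minimum; the comparison is of electronic energies in the gas phase. The reaction energy of this step is -24.1 kcal/mol at M06-2X/def2-TZVP, -27.2 kcal/mol at ωB97M-V/def2-TZVP; that is a shift of -3.1 kcal/mol. Over 99 counted steps of this class, the median shift is -3.7 kcal/mol and eight of ten fall between -5.1 kcal/mol and -2.9 kcal/mol; among those counted, this step lies inside that span. For a further step of this class, take 3.7 kcal/mol off the value at M06-2X/def2-TZVP, and the result estimates that step's reaction energy at ωB97M-V/def2-TZVP, usually to within 1.4 kcal/mol (how far that span reaches from its median); that margin is on the change of level alone. This step by the rule: -24.1 kcal/mol less 3.7 kcal/mol comes to -27.8 kcal/mol; the value computed at ωB97M-V/def2-TZVP is -27.2 kcal/mol, a gap of 0.6 kcal/mol, inside the margin; taken over unchanged, the value at M06-2X/def2-TZVP would lie 3.1 kcal/mol from the one at ωB97M-V/def2-TZVP.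

How often such an estimate holds was counted on some computed cases of the class; for further cases it may hold less often.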